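Start with what sits on the reacting atoms in `COC(=O)O[CH:2]=[CH2:1].N#Cc1cccc([C:4](=[O:3])[O:5][OH:10])c1>>COC(=O)O[C@H:2]1[CH2:1][O:10]1.N#Cc1cccc([C:4]([OH:3])=[O:5])c1`. The step drawn here, read from left to right, is an epoxidation of an alkene by a peracid (the Prilezhaev reaction). The alkene is a vinyl carbonate, with two carbons, C1 and C2, joined by the double bond. C2 carries one hydrogen and the oxygen of a methyl carbonate group, so the alkene is attached straight to an oxygen at that end. C1 is a plain methylene end with two hydrogens and no other group. The carbonate carbonyl and its methoxy group lie one oxygen away from C2 and take no part in the bond changes. The other molecule is a peracid built on a benzene ring, with a cyano group meta to the peracid group. Its chain runs from the ring through C4, which has a double bond to O3 and a single bond to O5, then on to O10, which holds H10. O10 is the atom that passes to the alkene. The C1-C2 double bond drops to a single bond, and O10 takes up C1-O10 and C2-O10 as new bonds. The O10-O5 bond breaks, and so does the O10-H10 bond. H10 goes to O3 as the new H10-O3 bond. Within the acid group, C4-O3 drops to a single bond and O5-C4 rises to a double bond. The alkene thus becomes an epoxide: a three-membered ring of C1, C2 and O10, with the carbonate oxygen still on C2 and two hydrogens on C1. The peracid leaves as the carboxylic acid, with O3 bearing the former H10, O5 as the carbonyl oxygen and the cyano group still in its place on the ring. On geometries from B3LYP-D3(BJ)/def2-SVP throughout: electronic energies in the gas phase, with barriers from the separated molecules. This step's barrier reads 11.2 kcal/mol at B3LYP-D3(BJ)/def2-SVP and 13.9 kcal/mol at B3LYP-D3(BJ)/def2-TZVP, a move by +2.7 kcal/mol. Over 149 steps of the class, computed alike, that change has a median of +1.9 kcal/mol; its middle eight tenths run from +0.8 kcal/mol to +3.1 kcal/mol: this step lies inside that span. The barrier at B3LYP-D3(BJ)/def2-SVP with the class's median added came within 1.2 kcal/mol of the barrier at B3LYP-D3(BJ)/def2-TZVP in eight of ten or more of these steps: allow for as much on a next step of the class. This step's own sum, 13.1 kcal/mol, misses its barrier at B3LYP-D3(BJ)/def2-TZVP by 0.8 kcal/mol: within the allowance.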